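Which bonds have to be made and broken in `CC(C)/[CH:2]=[S+:5]/[O-:7].c1csc([C:6]#[CH:9])c1>>CC(C)[C@@H:2]1[S:5][O:7][CH:9]=[C:6]1c1cccs1`? Two bonds have to form, C2-C6 and O7-C9. Nothing breaks outright, and that deserves a moment of your attention. C2-S5 drops to a single bond. C6-C9 drops to a double bond.

What are you looking at on the left? The first molecule holds a chain of three atoms: C2 is double-bonded to S5, and S5 is singly bonded to O7. S5 carries a formal plus charge and O7 a formal minus charge. C2 bears one hydrogen and an isopropyl group. The second molecule is an alkyne: C6 and C9 share a triple bond, C9 is the terminal carbon with its hydrogen, and C6 carries a thiophene ring through the ring carbon next to the ring sulfur. Mind that this ring sulfur is a different atom from S5.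

Which end of the chain meets which end of the alkyne? Read it off the product. C2 is joined to C6, the carbon that bears the thiophene ring. O7, the other end of the chain, is joined to C9, the terminal carbon. S5 keeps C2 and O7 as its neighbours. The product therefore has a ring of five atoms: C2, S5, O7, C9 and C6. The formal charges on S5 and O7 are gone as drawn, and C2 now carries four different groups: a hydrogen, the isopropyl group, S5 and C6.

And the transition state? There the reacting atoms form a ring of five atoms. How high is that pass?

Each number in a solvent rests on single points at the gas-phase geometries, in electronic energy at B3LYP-D3(BJ)/def2-SVP, and is set against the gas phase; the barrier is counted from the complex of the two partners; up to 0.5 kcal/mol counts as about the same. For this step the calculation gives a barrier of 18.3 kcal/mol in the gas phase. In acetonitrile the conductor-like model raises the barrier by 2.0 kcal/mol and SMD raises it by 1.3 kcal/mol. In toluene the conductor-like model raises the barrier by 1.1 kcal/mol and SMD raises it by 0.6 kcal/mol. Acetonitrile leaves the barrier 0.9 kcal/mol above where toluene leaves it, both in the conductor-like model. By charge is meant the IAO charge. The labelled atoms are C2, S5 and O7 of the chain and C6 and C9 of the alkyne; at them C2-C6 and O7-C9 form, C2-S5 drops to a single bond, C6-C9 drops to a double bond, and S5-O7 is drawn single on both sides. Signs aside, the labelled atoms bear 0.50 e less charge at the transition state than at the reactant end of the path. Of every 100 steps computed alike whose labelled atoms bear over 0.10 e less charge, signs aside, at the transition state, acetonitrile in the conductor-like model lowers the barrier in 31, leaves it about the same in 35 and raises it in 34: this step is one of the 34 with the higher barrier; in SMD acetonitrile raises this step's barrier. A basis as small as def2-SVP describes oxidised sulfur poorly. B3LYP-D3(BJ)/def2-SVP puts this step's gas-phase barrier too low: on the same geometries ωB97M-V/def2-TZVP gives 27.4 kcal/mol.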